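A tert-butyl group stands on one side of the central oxygen-bearing carbon of this cation and a chlorine atom on the other, each one carbon away from it, in the reaction as drawn: `CC(C)(C)[C:7](C(=[OH+])[C:6](Cl)=[CH2:9])=[CH2:2]>>CC(C)(C)[C:7]1=C(O)[C+:6](Cl)[CH2:9][CH2:2]1`. As drawn, from left to right, this step is a Nazarov cyclisation.

Which atoms carry those groups? C7 bears the tert-butyl group and C6 bears the chlorine atom. C2 and C9 are methylene ends, each with two hydrogens and no other group.

How is the reactant built? Five carbons form an open chain from C2 to C9. C2 is doubly bonded to C7, and C9 is doubly bonded to C6. The carbon between C7 and C6 carries a doubly bonded oxygen, and this oxygen holds one hydrogen and the formal positive charge.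

Which bonds change? The two methylene ends are joined: the C9-C2 bond forms. In the same step, the C7-C2 bond drops to a single bond and the C9-C6 bond drops to a single bond.

What is new in the product? The cation `CC(C)(C)[C:7]1=C(O)[C+:6](Cl)[CH2:9][CH2:2]1` contains a five-membered carbon ring, closed by the new bond between the two methylene carbons. C7, still bearing the tert-butyl group, now has a double bond to the ring carbon that bears a hydroxyl group. C6 bears the chlorine atom and the formal positive charge.

Electronic energies in the gas phase, barriers from the reactant at its lowest located minimum; both levels on geometries from B3LYP-D3(BJ)/def2-SVP. Between B3LYP/def2-SVP and B3LYP-D3(BJ)/def2-SVP this step's barrier moves by -0.5 kcal/mol: from 11.9 kcal/mol to 11.4 kcal/mol. The class's own record, 130 steps computed alike: a median move of -1.5 kcal/mol, eight of ten from -2.3 kcal/mol to -0.6 kcal/mol: this step lies over the upper end of that span. What to allow for on a next step of this class computed alike: 0.9 kcal/mol around the barrier at B3LYP/def2-SVP with the class's median added, as in eight of ten or more of these steps. For this step the sum is 10.4 kcal/mol and the barrier at B3LYP-D3(BJ)/def2-SVP 11.4 kcal/mol: 1.0 kcal/mol apart, outside the allowance; taken as it is, the barrier at B3LYP/def2-SVP misses that at B3LYP-D3(BJ)/def2-SVP by 0.5 kcal/mol; this step is one of the 130 steps counted.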